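On the board we have `Br[C:8]([CH:3]=[CH2:2])=[CH2:6].C/[CH:9]=[CH:5]/C=O>>C[C@H:9]1[CH2:2][CH:3]=[C:8](Br)[CH2:6][C@@H:5]1C=O`, and the bonds to be made are C2-C9 and C6-C5. Nothing leaves: the bromine stays on C8, the methyl group on C9 and the formyl group on C5. In the same step C2-C3, C8-C6 and C9-C5 each drop to a single bond, and C3-C8 rises to a double bond. The step drawn here, read from left to right, is a Diels-Alder reaction. The product `C[C@H:9]1[CH2:2][CH:3]=[C:8](Br)[CH2:6][C@@H:5]1C=O` carries a six-membered ring through C9, C2, C3, C8, C6 and C5.

Now we look at the saddle point between these two sides. It is endo, with the formyl group s-cis to the reacting C9-C5 double bond, and its reacting atoms form a ring of six atoms. The saddle point and the minima on both sides are optimised at B3LYP-D3(BJ)/def2-SVP, and every other level we write up is a single point on those geometries. What stands open? How high is the barrier for this one saddle point at each level, and how far does each number lie from the first one we write down? And what do the same levels say about the energy between the two ends of the step?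

The setting, unless another is named: electronic energy, B3LYP-D3(BJ)/def2-SVP, the gas phase, with a barrier measured from the separated molecules. For our first entry the calculation gives a 12.8 kcal/mol barrier at B3LYP-D3(BJ)/def2-SVP in the gas phase, in electronic energy, above the separated molecules. Let us change the basis set alone, and we write down a 17.3 kcal/mol barrier at B3LYP-D3(BJ)/def2-TZVP//B3LYP-D3(BJ)/def2-SVP in the gas phase, in electronic energy, above the separated molecules. A different functional on the first basis set brings an 11.1 kcal/mol barrier at PBE0-D3(BJ)/def2-SVP//B3LYP-D3(BJ)/def2-SVP in the gas phase, in electronic energy, above the separated molecules. Its partner on the second basis set comes to a 14.5 kcal/mol barrier at PBE0-D3(BJ)/def2-TZVP//B3LYP-D3(BJ)/def2-SVP in the gas phase, in electronic energy, above the separated molecules. The last line of this column, with a third functional, reads as a 19.6 kcal/mol barrier at ωB97M-V/def2-TZVP//B3LYP-D3(BJ)/def2-SVP in the gas phase, in electronic energy, above the separated molecules.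

Now the reaction energies, in a column of their own and in the same sequence. We begin with a -41.7 kcal/mol reaction energy at B3LYP-D3(BJ)/def2-SVP in the gas phase, in electronic energy, between the separate, relaxed molecules of the two sides. Beside it we write a -33.8 kcal/mol reaction energy at B3LYP-D3(BJ)/def2-TZVP//B3LYP-D3(BJ)/def2-SVP in the gas phase, in electronic energy, between the separate, relaxed molecules of the two sides. The next entry is a -51.9 kcal/mol reaction energy at PBE0-D3(BJ)/def2-SVP//B3LYP-D3(BJ)/def2-SVP in the gas phase, in electronic energy, between the separate, relaxed molecules of the two sides. Then comes a -45.5 kcal/mol reaction energy at PBE0-D3(BJ)/def2-TZVP//B3LYP-D3(BJ)/def2-SVP in the gas phase, in electronic energy, between the separate, relaxed molecules of the two sides. The column closes with a -43.1 kcal/mol reaction energy at ωB97M-V/def2-TZVP//B3LYP-D3(BJ)/def2-SVP in the gas phase, in electronic energy, between the separate, relaxed molecules of the two sides.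

Back to the barriers, and to the differences, each counted from the level of the geometry. We take the change of basis set to begin with: from B3LYP-D3(BJ)/def2-SVP to B3LYP-D3(BJ)/def2-TZVP//B3LYP-D3(BJ)/def2-SVP the barrier, counted from the separated molecules, rises by 4.5 kcal/mol; both barriers are in electronic energy in the gas phase. For the second functional on the first basis set, from B3LYP-D3(BJ)/def2-SVP to PBE0-D3(BJ)/def2-SVP//B3LYP-D3(BJ)/def2-SVP the barrier, counted from the separated molecules, falls by 1.7 kcal/mol; both barriers are in electronic energy in the gas phase. With that same functional on the second basis set, from B3LYP-D3(BJ)/def2-SVP to PBE0-D3(BJ)/def2-TZVP//B3LYP-D3(BJ)/def2-SVP the barrier, counted from the separated molecules, rises by 1.7 kcal/mol; both barriers are in electronic energy in the gas phase. For the third functional, from B3LYP-D3(BJ)/def2-SVP to ωB97M-V/def2-TZVP//B3LYP-D3(BJ)/def2-SVP the barrier, counted from the separated molecules, rises by 6.8 kcal/mol; both barriers are in electronic energy in the gas phase.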